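`O=C(O)c1ccc(-n2c[c:9](/[CH:1]=[N:5]/Nc3ccccc3)[c:7](-[c:8]3[cH:6]cc(F)c[c:10]3[F:4])[n:2]2)cc1`

Start at the carboxylic acid and walk across its benzene ring to the para carbon, which carries a pyrazole through a ring nitrogen. Along the pyrazole, N2 sits next to C7, and C7 neighbours C9. C9 holds the hydrazone chain, which runs through C1 and N5 to a nitrogen bearing a phenyl. C7 holds the fluorinated benzene ring through C8, and that ring carries another fluorine para to C8. The moving part is C7-C8. The step is a rotation about the bond between two aromatic rings, by way of the flat form. Around C7-C8, N2 is bare, C9 bears an alkene or imine carbon, C6 bears a hydrogen and C10 bears a fluorine. Going through the plane brings C9 past C6 and N2 past C10. A second flat form, C9 beside C10, was left out.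

Working blind, the forecaster began from conjugation across C7-C8, which favours flatness only modestly, and concluded that the barrier should be set mainly by what meets in the plane. N2 carries only a lone pair, leaving no steric contact on that side, though F4 on C10 would point almost straight at that lone pair, a small but real electrostatic repulsion. On the other side H6 on C6 is pushed against C1 and its hydrogen, much like a biphenyl with a single ortho substituent facing an ortho hydrogen, and the forecaster took this as the main cost of flattening. Some of that cost could be relieved by the side chain bending away, by the exocyclic angles splaying, or by the chain turning out of the pyrazole plane. This flat form also looked like the kinder of the pair, as the fluorine avoids the side chain, and with recovered conjugation offsetting part of the cost the forecaster settled on a low to moderate barrier. At the start the rings were pictured as clearly twisted, a compromise between relieving both contacts and keeping some overlap.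

Barriers are gas-phase electronic energies above the starting form. The neural network potential OrbMol v2 was trained to reproduce ωB97M-V/def2-TZVPD; only one starting conformer was followed. The calculation gives a climb of 6.4 kcal/mol to the saddle point, paired with a barrier of 5.3 kcal/mol for the way back. Counted from the start, the final form is 1.1 kcal/mol higher. For the barrier the guess was 4.5 kcal/mol, 1.9 kcal/mol too low.

Now the geometry. At the start the twist of one ring against the other is about 55°, at the saddle point 5°, at the end about 60°. The guess for the twist at the start, 45°, lay about 10° too narrow. At the saddle point the dihedral angle C9-C7-C8-C10 comes to -173°. C7-C8 moves from 1.47 Å through 1.48 Å at the saddle point to 1.48 Å. At the saddle point the angle N2-C7-C8 comes to 119°; it is 120° at the start and 120° at the end.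

For the contacts, trace C9-C1-N5 on the drawing first. C9-C1 turns as well on the way. N5···H6 closes to 2.07 Å at the saddle point. N2···F4 at 2.59 Å is the closest contact on its side at the saddle point.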